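`C/[CH:3]=[CH:9]/[CH:5]=[CH2:1].N#C[C:6]#[C:7]C#N>>C[C@H:3]1[CH:9]=[CH:5][CH2:1][C:6](C#N)=[C:7]1C#N`

`FC(F)(F)/[CH:3]=[CH:9]/[CH:5]=[CH2:1].N#C[C:6]#[C:7]C#N>>N#C[C:6]1=[C:7](C#N)[C@H:3](C(F)(F)F)[CH:9]=[CH:5][CH2:1]1`

The two reactions shown share their class: either one, taken from left to right as drawn, is a Diels-Alder reaction with an alkyne as the dienophile.

What stays the same in both reactions: two molecules stand on the left, and one stands on the right. One left-hand molecule is the open-chain diene, with double bonds C1-C5 and C3-C9 joined by the single bond C5-C9, and C1 as a methylene end. The other is the alkyne, with a triple bond C6-C7 and a cyano group on each of C6 and C7. The right-hand molecule holds a ring of six carbon atoms, running C1, C5, C9, C3, C7, C6 and back to C1. New on the right are the single bonds C1-C6 and C3-C7. Nothing is lost outright between any two atoms; the change elsewhere is one of bond type. C1-C5 drops to a single bond, C3-C9 drops to a single bond, C5-C9 rises to a double bond, and C6-C7 is a double bond on the right where the left has a triple bond. The one changed group stands on C3: a methyl group in the methyl member, a trifluoromethyl group in the trifluoromethyl member. On the left C3 is an end of the diene; on the right it is a ring carbon bonded to C7 and C9. On each side, then, the group sits directly on an atom whose bonds change.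

At neither level is a structure relaxed again: reactants and products stand as optimised at B3LYP-D3(BJ)/def2-SVP; either member's reaction energy is a difference between the separate, relaxed molecules of the two sides: right-hand side less left-hand side; the four reaction energies are electronic energies, computed for the gas phase; a difference of 1.0 kcal/mol or less is too close to call; above that, the lower reaction energy is the more negative or less positive one. The methyl member's reaction energy at B3LYP/def2-SVP amounts to -56.1 kcal/mol, the trifluoromethyl member's to -54.8 kcal/mol; the two differ by 1.3 kcal/mol, with the methyl member the lower. At B3LYP-D3(BJ)/def2-SVP the reaction energy of the methyl member is -65.2 kcal/mol and that of the trifluoromethyl member -64.4 kcal/mol; neither is named as the lower, since 0.8 kcal/mol is too close to call. Run the trifluoromethyl member's reaction forwards and the methyl member's backwards, on paper: the energy of that exchange is the trifluoromethyl member's reaction energy less the methyl member's. The step from B3LYP/def2-SVP to B3LYP-D3(BJ)/def2-SVP changes the reaction energy of the methyl member by -9.1 kcal/mol and that of the trifluoromethyl member by -9.6 kcal/mol; with its sign, the difference is +1.3 kcal/mol before and +0.8 kcal/mol after the change, 0.5 kcal/mol apart. The count for this class covers 67 pairs built from 89 reactions: signs aside, the median is 8.3 kcal/mol for a reaction energy's shift and 0.2 kcal/mol for a difference's change, and 0.6 kcal/mol bounds the change in eight pairs out of ten; a lower member can be named at B3LYP/def2-SVP in 51 pairs: at B3LYP-D3(BJ)/def2-SVP the same member is lower in 49, the other in none, and the call is too close in 2; that count includes this pair. For one more pair from the class, take the difference as it stands at B3LYP/def2-SVP and use that value at B3LYP-D3(BJ)/def2-SVP: eight pairs out of ten stay within 0.6 kcal/mol; of the 51 ranked pairs the ranking survives in 49; single reaction energies are shifted at least twice as much, 8.3 kcal/mol against 0.2 kcal/mol in the median; the accuracy of either level is not what these counts test. Carried over unchanged, this pair's difference would be off by 0.5 kcal/mol, within the 0.6 kcal/mol allowed; the ranking that can be given at B3LYP/def2-SVP, with the methyl member lower, is too close to call at B3LYP-D3(BJ)/def2-SVP.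

How often such an estimate holds was counted on some computed cases of the class; for further cases it may hold less often.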